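The forecaster could see the structures, the bonds that change, the level and the medium. It could see no number from the calculation. I start from the same place. The reaction as drawn is `O=C1CC[N+:3](=[CH2:8])[N-:4]1.C/[CH:2]=[CH:5]/C=O>>C[C@@H:2]1[CH2:8][N:3]2CCC(=O)[N:4]2[C@H:5]1C=O`.

The step drawn here, read from left to right, is a 1,3-dipolar cycloaddition of an azomethine imine to an alkene.

Partner A is `[CH2:8]=[N+:3]1CCC(=O)[N-:4]1`, which bears N3, N4 and C8, and partner B is `C/[CH:2]=[CH:5]/C=O`, which bears C2 and C5.

I read the drawing before anything else. Partner A is a five-membered ring that carries a carbonyl group. N3 bears the formal positive charge, and N4 bears the formal negative charge. C8 is a methylene end, double-bonded to N3. Partner B has C2 and C5 joined by a double bond. C2 bears a methyl group, and C5 bears a formyl group. Two bonds form: C8-C2 and N4-C5. C8-N3 drops to a single bond. C2-C5 drops to a single bond. A new ring closes through C8, N3, N4, C5 and C2. The path I follow is exo, with the formyl group s-cis to the C2-C5 double bond.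

Now the forecaster's reasoning. The forecaster reasoned that the aldehyde group made C2 the electrophilic end of the alkene. It mistook C8 for the nucleophilic end of the dipole, which in an azomethine imine is the terminal nitrogen, here N4. The forecaster concluded that C8-C2 should be the shorter contact at the saddle point, with N4-C5 clearly longer. The forecaster argued that a stabilized dipole meeting an activated alkene should set the height of the barrier. The forecaster expected an early transition state. It inferred that both new bonds should still be long at that point. The forecaster pictured a strongly exothermic ring closure behind that.

I take these items one at a time, beginning with the height of the climb. Unless something else is named, an energy here is an electronic energy at ωB97M-V/def2-TZVP on geometries from B3LYP-D3(BJ)/def2-SVP in the gas phase and a barrier is counted from the separated molecules. With the saddle point and the minima on both sides kept as optimised at B3LYP-D3(BJ)/def2-SVP, the barrier in electronic energy above the separated molecules in the gas phase comes to 2.8 kcal/mol at B3LYP-D3(BJ)/def2-SVP, 12.0 kcal/mol at B3LYP/6-31G(d), 9.7 kcal/mol at M06-2X/def2-TZVP, 9.9 kcal/mol at ωB97X-D/def2-TZVP and 8.8 kcal/mol at ωB97M-V/def2-TZVP. The blind forecast of 13.0 kcal/mol for the barrier in electronic energy above the separated molecules at ωB97M-V/def2-TZVP//B3LYP-D3(BJ)/def2-SVP in the gas phase lies 4.2 kcal/mol over the calculated value.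

I split the climb into two parts, the cost of bending each partner and the attraction between them. The 13.4 kcal/mol of electronic energy to distort partner A, the 11.8 kcal/mol of electronic energy to distort partner B and the electronic interaction energy of -22.4 kcal/mol between them add up to the barrier of 2.8 kcal/mol in electronic energy above the separated molecules at B3LYP-D3(BJ)/def2-SVP in the gas phase. The electronic distortion energy of partner B at B3LYP-D3(BJ)/def2-SVP in the gas phase, 11.8 kcal/mol, is smaller than that of partner A, 13.4 kcal/mol.

Next I look at the frontier orbitals. Partner A offers the HOMO of partner A at -6.2 eV at B3LYP-D3(BJ)/def2-SVP, and partner B offers the LUMO of partner B at -1.8 eV at B3LYP-D3(BJ)/def2-SVP. The gap from the HOMO of partner B to the LUMO of partner A at B3LYP-D3(BJ)/def2-SVP, 5.3 eV, is larger than the gap from the HOMO of partner A to the LUMO of partner B at B3LYP-D3(BJ)/def2-SVP, 4.4 eV.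

I move on to the geometry. The saddle point has a single imaginary frequency of 443i cm-1. For the new carbon-carbon contact I read C8-C2 measuring 2.01 Å at the transition state. The forecast of 2.15 Å for C8-C2 is 0.14 Å longer than the calculated value and counts as a hit. For the new carbon-nitrogen contact I read N4-C5 measuring 2.40 Å. The forecast of 2.45 Å for N4-C5 is 0.05 Å longer than the calculated value and counts as a hit.

I need the far end of the path as a yardstick. There the optimised structure has C8-C2 measuring 1.55 Å at the product end of the path and N4-C5 measuring 1.44 Å. The step as a whole comes out at a -40.9 kcal/mol reaction energy at ωB97M-V/def2-TZVP//B3LYP-D3(BJ)/def2-SVP in the gas phase, in electronic energy, between the separate, relaxed molecules of the two sides.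

One more question remains: how far has the electron density moved at the saddle point? By bond order is meant the Wiberg bond order in the IAO basis, by charge the IAO charge, at B3LYP-D3(BJ)/def2-SVP. Partner A has given up 0.06 e of charge at the transition state, and partner B has taken up 0.06 e of charge at the transition state.

Last come the two forming bonds themselves. The saddle point carries a C8-C2 bond order of 0.49 at the transition state and an N4-C5 bond order of 0.23. On average the two forming bonds stand at 36% of their change in bond order. The blind forecast that the transition state would be early holds: the saddle point is early.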